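Which bonds have to be made and which broken in `CC(=O)[N-:3]/[N+:7](C)=[N:6]/C(F)(F)F.CS[C:9]#[CH:2]>>CS[C:9]1=[CH:2][N:3](C(C)=O)[N:7](C)[N:6]1C(F)(F)F`?

As drawn, from left to right, this step is a 1,3-dipolar cycloaddition of an azimine to an alkyne.

Two bonds form, N6-C9 and N3-C2, and none breaks. N6-N7, a double bond in the azimine, drops to a single bond. C9-C2, the triple bond of the alkyne, drops to a double bond.

What does the azimine bring to these bonds? It is a chain of three nitrogens, N3, N7 and N6, in that order. N3, at one end, has the formal negative charge and carries an acetyl group through its carbonyl carbon. N7, the middle atom, has the formal positive charge and carries a methyl group. N6, at the other end, carries a trifluoromethyl group.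

What does the alkyne bring? C9 is bonded to the sulfur of a methylthio group, and C2 carries a hydrogen.

Which end of the chain meets which carbon? N6, with its trifluoromethyl group, bonds to C9, the carbon with the sulfur. N3, with its acetyl group, bonds to C2, the carbon with the hydrogen.

What does the product look like? It is a neutral five-membered ring of three nitrogens and two carbons. Each of the three nitrogens has three single bonds, and the formal charges of N3 and N7 are gone.

Barriers are told in electronic energy, at B3LYP-D3(BJ)/def2-SVP; a solvent model enters by single points alone, on the geometries optimised in the gas phase; each barrier stands above the separated molecules. This step has a barrier of 6.4 kcal/mol in the gas phase and one of 10.5 kcal/mol in a conductor-like polarizable continuum model of acetonitrile: a change of +4.1 kcal/mol. Looking at all 406 counted steps of this class, the shift of the barrier has +3.6 kcal/mol as its median and +1.4 kcal/mol to +5.9 kcal/mol as the span of eight in ten; this step, itself counted, lies within that span. Should a further step of the class come up, its barrier in the gas phase plus 3.6 kcal/mol stands for the one in the conductor-like model of acetonitrile; the margin on that is 2.3 kcal/mol (so far does the span reach from its median); the margin takes up the spread of the shift: how near a continuum model comes to a real solvent is another matter; the margin of this class is larger than half of its median shift (2.3 kcal/mol against 3.6 kcal/mol): in eight of ten counted steps the barrier shifts the same way, by +1.4 kcal/mol at one end and +5.9 kcal/mol at the other. Carried out on this step, the rule gives 6.4 kcal/mol plus 3.6 kcal/mol, that is 10.0 kcal/mol, while the conductor-like model of acetonitrile gives 10.5 kcal/mol; the two lie 0.5 kcal/mol apart, inside the margin; without the 3.6 kcal/mol of the rule the gap is 4.1 kcal/mol. This step's gas-phase barrier is better taken from ωB97M-V/def2-TZVP, which on the same geometries gives 14.5 kcal/mol.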